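A: Start with `Oc1c[cH:9]c([NH2:3])[nH]1`. It is a five-membered ring with one ring nitrogen. The carbon on one side of that nitrogen carries the amino group, whose nitrogen is N3. The carbon on the other side carries a hydroxyl group. C9 is the ring carbon next to the amino-bearing carbon, and it holds H9.

B: And the product?

A: `O[C-]1C=[C:9]=C([NH3+:3])N1`. As drawn, N3 has a positive formal charge and three hydrogens, the hydroxyl-bearing carbon has a negative formal charge, and C9 stands between two double bonds. C9-H9 breaks. N3-H9 forms.

B: H9, C9, the amino-bearing carbon and N3 make a ring of four atoms at the transition state. What would one expect from the drawing alone?

A: The forecaster reasoned that giving up the intact ring for a charge-separated species with cumulated double bonds would cost a great deal. It reasoned that the barrier should lie above that cost. The forecaster thought that the bent partial bonds of the four-atom ring would add to the climb.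

B: And the place of the transition state?

A: The forecaster expected the hydrogen to stand close to N3 there, since it thought the step would run against a large energy cost. On the sequence, the forecaster argued that the bond from carbon to hydrogen would be given up while the bond to nitrogen was still short of its full strength. The forecaster pictured a single hydrogen transfer, so no intermediate plateau was expected.

B: Then walk the path. Conventions before anything else.

A: For the energies, what follows is electronic energy at B3LYP-D3(BJ)/def2-SVP in the gas phase wherever nothing else is named, with each barrier counted from the minimum at the reactant end of the path. For the bonds, by bond order is meant the Wiberg bond order in the IAO basis, by charge the IAO charge.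

B: Where does H9 stand between its two partners on the way up?

A: The calculation gives this much: at 31% of the stretch of the path in which the bonds change the electronic energy at B3LYP-D3(BJ)/def2-SVP in the gas phase is 71.2 kcal/mol above the minimum at the reactant end of the path, with N3-H9 at 1.53 Å (bond order 0.20), C9-H9 at 1.37 Å (0.70).

B: Both bonds are in play there. Which of them moves ahead?

A: On the sequence, the blind forecast that C9-H9 would change before N3-H9 along the path does not hold: along the path C9-H9 and N3-H9 change together.

B: Where along this stretch is the top?

A: According to the calculation, the transition state comes at 59% of the stretch of the path in which the bonds change. On its position, the blind forecast that the transition state would be late holds: judged by how far the bond changes have come, the transition state is late.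

B: Now look beyond the top, at what remains between H9 and C9.

A: By the calculation, at 76% of the stretch of the path in which the bonds change the electronic energy at B3LYP-D3(BJ)/def2-SVP in the gas phase is 85.5 kcal/mol above the minimum at the reactant end of the path, with N3-H9 at 1.07 Å (bond order 0.70), C9-H9 at 1.90 Å (0.17).

B: Is there any break in the course of the path?

A: On its shape, the blind forecast that the path would run in one stage holds: the path runs in one stage.

B: How high is the top itself?

A: The calculation gives a barrier of 87.0 kcal/mol in electronic energy above the minimum at the reactant end of the path at B3LYP-D3(BJ)/def2-SVP in the gas phase. On the same geometry it gives a barrier of 86.5 kcal/mol in electronic energy above the minimum at the reactant end of the path at ωB97M-V/def2-TZVP//B3LYP-D3(BJ)/def2-SVP in the gas phase.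

B: And the guessed height?

A: On the height, the blind forecast of 68.0 kcal/mol for the barrier in electronic energy above the minimum at the reactant end of the path at B3LYP-D3(BJ)/def2-SVP in the gas phase came out 19.0 kcal/mol too low.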